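Let us put the step on the board: `[CH:7]#[N+:9][NH-:4].C[C:8]#[C:3]c1ccccc1F>>C[c:8]1[cH:7][n:9][nH:4][c:3]1-c1ccccc1F`. In the first partner, C7 carries one hydrogen and a triple bond to N9, N9 carries the formal positive charge, and N4 carries one hydrogen and the formal negative charge. In the alkyne, C8 bears a methyl group, and C3 bears a phenyl ring with fluorine on the ring carbon next to the point of attachment. Two bonds form, C7-C8 and N4-C3, so the methyl group ends up on the carbon joined to C7, and the fluorophenyl ring ends up on the carbon joined to N4. At the transition state, the reacting atoms form a ring of five atoms.

As drawn, from left to right, this step is a 1,3-dipolar cycloaddition of a nitrile imine to an alkyne.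

Now we can put our questions. How high is the barrier of this step? When we say "the barrier", which kind of energy do we mean? How far does the number move when we keep the structures and change the method? And where does the step lead? Everything that comes next concerns one and the same saddle point.

Unless something else is named, barriers are counted from the separated molecules and given in electronic energy, in the gas phase, at ωB97M-V/def2-TZVP//B3LYP-D3(BJ)/def2-SVP. We start from a barrier of 11.1 kcal/mol at ωB97M-V/def2-TZVP//B3LYP-D3(BJ)/def2-SVP in the gas phase, in electronic energy, above the separated molecules.

Let us walk along the kinds of energy. Zero-point energy is the vibrational energy that a molecule retains even at absolute zero. Counting that term, we have a barrier of 12.2 kcal/mol at ωB97M-V/def2-TZVP//B3LYP-D3(BJ)/def2-SVP in the gas phase, in electronic energy with zero-point energy, above the separated molecules. Enthalpy is the next stop on the board, with a barrier of 11.7 kcal/mol at ωB97M-V/def2-TZVP//B3LYP-D3(BJ)/def2-SVP in the gas phase, in enthalpy, above the separated molecules. Free energy comes after that, and we write down a barrier of 23.7 kcal/mol at ωB97M-V/def2-TZVP//B3LYP-D3(BJ)/def2-SVP in the gas phase, in free energy (harmonic, 1 atm), above the separated molecules. Now we turn to the treatment of the low modes, which brings us to a barrier of 24.1 kcal/mol at ωB97M-V/def2-TZVP//B3LYP-D3(BJ)/def2-SVP in the gas phase, in free energy (low modes after Grimme, 1 atm), above the separated molecules. Changing the standard state gives a barrier of 21.9 kcal/mol at ωB97M-V/def2-TZVP//B3LYP-D3(BJ)/def2-SVP in the gas phase, in free energy (harmonic, 1 M), above the separated molecules. Beside it we place a barrier of 22.2 kcal/mol at ωB97M-V/def2-TZVP//B3LYP-D3(BJ)/def2-SVP in the gas phase, in free energy (low modes after Grimme, 1 M), above the separated molecules.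

Next we hold the geometries still and change only the method. Level after level on the same structures (the saddle point and the minima on both sides, from B3LYP-D3(BJ)/def2-SVP), the barrier in electronic energy above the separated molecules in the gas phase reads 7.8 kcal/mol at B3LYP-D3(BJ)/def2-SVP, 12.9 kcal/mol at B3LYP/6-31G(d), 9.6 kcal/mol at PBE0-D3(BJ)/def2-TZVP, 11.5 kcal/mol at ωB97X-D/6-311+G(d,p) and 11.1 kcal/mol at ωB97M-V/def2-TZVP. We can also set each result beside the one from the level of the geometry itself. Set against B3LYP-D3(BJ)/def2-SVP, B3LYP/6-31G(d)//B3LYP-D3(BJ)/def2-SVP raises the barrier, counted from the separated molecules, by 5.1 kcal/mol; both barriers are in electronic energy in the gas phase. Set against B3LYP-D3(BJ)/def2-SVP, PBE0-D3(BJ)/def2-TZVP//B3LYP-D3(BJ)/def2-SVP raises the barrier, counted from the separated molecules, by 1.8 kcal/mol; both barriers are in electronic energy in the gas phase. Set against B3LYP-D3(BJ)/def2-SVP, ωB97X-D/6-311+G(d,p)//B3LYP-D3(BJ)/def2-SVP raises the barrier, counted from the separated molecules, by 3.7 kcal/mol; both barriers are in electronic energy in the gas phase.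

That leaves the far end of the path, the finished ring. The step has a reaction energy of -100.1 kcal/mol at B3LYP-D3(BJ)/def2-SVP in the gas phase, in electronic energy, between the minima at the two ends of the path. It also has a reaction energy of -103.9 kcal/mol at ωB97M-V/def2-TZVP//B3LYP-D3(BJ)/def2-SVP in the gas phase, in electronic energy, between the minima at the two ends of the path.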